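Two bonds have to be made in the reaction `COC(=O)[C:4](C)=[N+:5]=[N-:2].CCOC(=O)C[C:9]#[CH:3]>>CCOC(=O)C[C:9]1=[CH:3][N:2]=[N:5][C@:4]1(C)C(=O)OC`: C4-C9 and N2-C3. As drawn, from left to right, this step is a 1,3-dipolar cycloaddition of a diazo compound to an alkyne. C4 is the diazo carbon. It carries a methyl group and a methyl ester, and it is joined to N5, the middle nitrogen, while N2 is the terminal nitrogen. C3 is the terminal alkyne carbon with its hydrogen, and C9 is the inner alkyne carbon, which carries the methylene group of the ethyl ester chain. The two new bonds join the molecules at both ends, so the product holds a five-membered ring of C4, N5, N2, C3 and C9. C4-N5 drops to a single bond. C9-C3, drawn triple in the reactant, is drawn double in the product.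

At the saddle point the reacting atoms form a ring of five atoms, and the carbonyl group on C4 is s-trans: its oxygen lies on the side of its bond to C4 away from the double bond C4-N5. This saddle point and the minima on both sides were optimised at B3LYP-D3(BJ)/def2-SVP, and each further level below is a single point on those geometries. How high is the barrier at each level, and how large is the reaction energy? By how much does each single point differ from the level of the optimisation?

The setting, unless another is named: electronic energy, B3LYP-D3(BJ)/def2-SVP, the gas phase, with a barrier measured from the separated molecules. The optimised saddle point itself comes with a 9.0 kcal/mol barrier at B3LYP-D3(BJ)/def2-SVP in the gas phase, in electronic energy, above the separated molecules. Changing the basis set alone, a single point on those geometries yields a 14.3 kcal/mol barrier at B3LYP-D3(BJ)/def2-TZVP//B3LYP-D3(BJ)/def2-SVP in the gas phase, in electronic energy, above the separated molecules. With another functional on that basis set, a single point on the same geometries yields a 13.6 kcal/mol barrier at PBE0-D3(BJ)/def2-TZVP//B3LYP-D3(BJ)/def2-SVP in the gas phase, in electronic energy, above the separated molecules. The remaining level differs in both functional and basis set, and there the calculation arrives at a 14.4 kcal/mol barrier at M06-2X/6-311+G(d,p)//B3LYP-D3(BJ)/def2-SVP in the gas phase, in electronic energy, above the separated molecules.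

Now the reaction energies, for the step from the two reactants to the ring product. The level of the optimisation assigns the step a -51.1 kcal/mol reaction energy at B3LYP-D3(BJ)/def2-SVP in the gas phase, in electronic energy, between the separate, relaxed molecules of the two sides. A single point on those geometries with the other basis set assigns it a -43.4 kcal/mol reaction energy at B3LYP-D3(BJ)/def2-TZVP//B3LYP-D3(BJ)/def2-SVP in the gas phase, in electronic energy, between the separate, relaxed molecules of the two sides. The other functional on that basis set yields a -53.0 kcal/mol reaction energy at PBE0-D3(BJ)/def2-TZVP//B3LYP-D3(BJ)/def2-SVP in the gas phase, in electronic energy, between the separate, relaxed molecules of the two sides. The remaining level yields a -49.9 kcal/mol reaction energy at M06-2X/6-311+G(d,p)//B3LYP-D3(BJ)/def2-SVP in the gas phase, in electronic energy, between the separate, relaxed molecules of the two sides.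

Each barrier can now be set beside the one from the level of the optimisation. For the change of basis set, going from B3LYP-D3(BJ)/def2-SVP to B3LYP-D3(BJ)/def2-TZVP//B3LYP-D3(BJ)/def2-SVP, in electronic energy in the gas phase, raises the barrier, counted from the separated molecules, by 5.3 kcal/mol. For the other functional on that basis set, going from B3LYP-D3(BJ)/def2-SVP to PBE0-D3(BJ)/def2-TZVP//B3LYP-D3(BJ)/def2-SVP, in electronic energy in the gas phase, raises the barrier, counted from the separated molecules, by 4.6 kcal/mol. For the remaining level, going from B3LYP-D3(BJ)/def2-SVP to M06-2X/6-311+G(d,p)//B3LYP-D3(BJ)/def2-SVP, in electronic energy in the gas phase, raises the barrier, counted from the separated molecules, by 5.4 kcal/mol.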